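I begin with the drawing: `s1cccc1/[CH:3]=[CH:2]/C(N1Cc2ccccc2CC1)=O.[CH:6]1[CH:8]=[CH:9]C[CH:1]=1.c1(Nc2ccccc2)c(c(c1Nc1ccccc1)=O)=O>>c1([C@H:3]2[C@@H:9]3C[C@H:1]([C@@H:2]2C(N2CCc4c(cccc4)C2)=O)[CH:6]=[CH:8]3)sccc1.c1ccc(cc1)Nc1c(=O)c(c1Nc1ccccc1)=O`. I read the groups on the reacting atoms. C2 carries the amide carbonyl of the substrate. C3 carries the thiophene ring. A double bond joins C2 and C3. In the cyclopentadiene, C9 and C1 are both bonded to the ring's methylene carbon. C8 and C6 form the other link between them. The diphenylsquaramide stands on both sides of the arrow, drawn the same. The drawing shows a Diels-Alder reaction of an unsaturated carbonyl compound with a squaramide beside it.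

Now the bonds. C3-C9 forms. C2-C1 forms. C2-C3 falls to a single bond. Each of C9-C8 and C6-C1 falls to a single bond. C8-C6 rises to a double bond. OrbMol v2 (a neural network potential) gave the energies and structures. The potential aims to copy ωB97M-V/def2-TZVPD. Energies and geometries both carry a correction from a small network taught on related steps at the potential's target DFT level.

I turn to the transition state. Which of the two new bonds is the longer there? C2-C1 at the saddle, 2.29 Å, is longer than C3-C9, 2.12 Å. I set beside these C3-C9 at 1.57 Å at the path's end and C2-C1 at 1.58 Å in the path's last minimum.

Next I want the bond orders. The Wiberg bond orders stem from GFN2-xTB. For the new bonds I find C3-C9 with a bond order of 0.35 at the transition state and C2-C1 with a bond order of 0.28. In the substrate's alkene I read C2-C3 with a bond order of 1.41. In the cyclopentadiene ring I read C9-C8 with a bond order of 1.44, C8-C6 with a bond order of 1.40 and C6-C1 with a bond order of 1.48.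

How high does the barrier lie? The scale is gas-phase electronic energy, from the minimum on the reactant side; at the start of the path the molecules form a single complex. The step has a 21.0 kcal/mol barrier. Where does the step finish? For the step as a whole I get a reaction energy of -18.2 kcal/mol from the first minimum to the last, with the products still together as one complex. The start is one located arrangement of the partners, in one conformer, which need not be the lowest. A hydrogen bond that is not drawn joins a hydrogen on nitrogen of the diphenylsquaramide to a carbonyl oxygen (two bonds from C2) at all three points. The drawing leaves out a hydrogen bond from another hydrogen on nitrogen of the diphenylsquaramide to a carbonyl oxygen (two bonds from C2), present at all three points. The carbonyl group on the alkene lies away from the diene (exo), and the other approach is not told here.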